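The question is this: for the reaction `N[O:5][C:6](N)=O.C[CH:4]=[CH2:2]>>C[CH:4]([O:5]N)[CH2:2][C:6](N)=O`, which bonds change, how high is the barrier, and how do the bond changes run along the path?

Two bonds have to be made, C2-C6 and C4-O5, and one has to be broken, C6-O5; C4-C2 drops to a single bond. The labels show where each atom stands. In the first reactant, O5 carries an amino group and is bonded to C6, and C6 is a carbonyl carbon that carries a second amino group. In the second reactant, C4 carries the methyl group, C2 is the methylene end, and the double bond joins the two. In the product, C6, with its carbonyl oxygen and its amino group, is bonded to C2. O5, with its amino group, is bonded to C4, which keeps the methyl group. The two pieces of the broken bond thus stand on the two carbons of the former double bond. The amino groups, the methyl group and the carbonyl oxygen appear in no bond that changes. All the changes run through C2, C4, O5 and C6, and the calculation finds that the reacting atoms form a ring of four atoms at the transition state.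

Three things are open. How high is the barrier? Where on the path does the transition state lie? Do the bonds change together or one after the other?

For all that comes next, the level is B3LYP-D3(BJ)/def2-SVP in the gas phase and the energies are given in electronic energy, unless something else is named; a barrier is counted from the complex of the two partners. Throughout, bond orders are Wiberg bond orders in the IAO basis and charges are IAO charges. The things to look at in the molecule are the two contacts C2-C6 and C4-O5 and the bond C6-O5.

24% into the stretch of the path in which the bonds change, the electronic energy at B3LYP-D3(BJ)/def2-SVP in the gas phase stands at 42.9 kcal/mol above the complex of the two partners; C2-C6 is 2.24 Å long (bond order 0.13), C4-O5 is 2.18 Å long (0.08), C6-O5 is 1.49 Å long (0.81).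

Next comes the top of the path, and with it the place of the transition state. The transition state comes at 44% of the stretch of the path in which the bonds change, and judged by how far the bond changes have come, the transition state is central. At that saddle point the same three distances in the ring are what to read.

44% into the stretch of the path in which the bonds change, the electronic energy at B3LYP-D3(BJ)/def2-SVP in the gas phase stands at 58.1 kcal/mol above the complex of the two partners; C2-C6 is 1.91 Å long (bond order 0.49), C4-O5 is 2.03 Å long (0.32), C6-O5 is 1.65 Å long (0.58).

This top of the path amounts to a barrier of 58.1 kcal/mol in electronic energy above the complex of the two partners at B3LYP-D3(BJ)/def2-SVP in the gas phase. Beside it stands a barrier of 61.5 kcal/mol in electronic energy above the complex of the two partners at ωB97M-V/def2-TZVP//B3LYP-D3(BJ)/def2-SVP in the gas phase.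

That leaves the sequence of the bond changes. Along the path the bonds change in one stage. At the transition state, C2-C6 is further along than C4-O5. For each bond on its own, C2-C6 reaches half of its change at 44% of the stretch of the path in which the bonds change, C6-O5 reaches half of its change at 49% of that stretch, and C4-O5 reaches half of its change at 54% of that stretch.

Beyond the saddle point, the same three distances are what to look at once more.

99% into the stretch of the path in which the bonds change, the electronic energy at B3LYP-D3(BJ)/def2-SVP in the gas phase stands at 9.5 kcal/mol above the complex of the two partners; C2-C6 is 1.53 Å long (bond order 0.94), C4-O5 is 1.50 Å long (0.88), C6-O5 is 2.23 Å long (0.05). At 99% of that stretch the path is not yet at its end: the energy there lies 15.8 kcal/mol above the minimum at the product end of the path. The calculation gives a reaction energy of -6.3 kcal/mol in electronic energy between the minima at the two ends of the path at B3LYP-D3(BJ)/def2-SVP in the gas phase.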